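Start at the methyl end of `Cc1n[nH:7][c:1](-[c:3]2[cH:2]c(Cl)c(O)c[c:4]2[OH:5])[c:8]1-[c:6]1ccccc1`, molecule A. That methyl sits on a pyrazole ring; walk round it through the nitrogen N7 to C1, then cross to C3, the entry to a benzene ring. That ring carries a chlorine on the carbon beyond C2, with a hydroxy group on the next carbon along. Around C3-C1 of molecule A, C8 bears an aryl ring, N7 bears a hydrogen, C4 bears a hydroxy group and C2 bears a hydrogen. In each the step is the passage of two joined aromatic rings through one plane. In the flat form of molecule A C4 lines up with N7, and C2 with C8. The origin of both energies and geometries is OrbMol v2, a neural network potential. A turn about C8-C6 of molecule A comes with the motion. C6 belongs to a plain phenyl ring. The twist of one ring against the other of molecule A reads 0° at the top, against about 30° at the outset and about 30° at the finish. At the top, where C4 of molecule A meets N7, O5···H7 is down to 2.02 Å.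

Now `Fc1cc[cH:13][c:17](-[c:14]2[cH:10]c(Cl)cc[c:18]2[Cl:15])[c:12]1-[c:11]1nc(C2CCNCC2)no1`, molecule B, read from the piperidine end. The piperidine hangs by a ring carbon on an oxadiazole, whose other carbon, C11, is bonded to C12 of a benzene ring. A fluorine sits on the ring carbon beside C12, on the side away from C17. Step from C12 to C17 and you reach the moving bond, which leads to C14 of a benzene ring with chlorines on C18 and on the carbon beyond C10. Next to the axis of molecule B, C18 bears a chlorine, C10 bears a hydrogen, C12 bears an aryl ring and C13 bears a hydrogen. In the flat form of molecule B C18 lines up with C13, and C10 with C12. A turn about C12-C11 of molecule B comes with the motion. At the outset the twist about C14-C17 of molecule B is about 70°, at the top 0°, at the finish about 65°. Where C18 of molecule B passes C13, Cl15···H13 closes to 2.21 Å at the top. The potential stands in for ωB97M-V/def2-TZVPD.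

Last, `O[c:21]1ccc(Cl)[cH:24][c:20]1-[n:19]1[c:22](-[c:26]2ccc(C(F)(F)F)cc2)nn[cH:25]1`, molecule C, read from the trifluoromethyl end. That group sits on a benzene ring, and the carbon across from it, C26, is bonded to C22 of a triazole. Walk on from C22 to N19, then cross to C20 of a benzene ring with a chlorine on the carbon beyond C24. Around N19-C20 of molecule C, C21 bears a hydroxy group, C24 bears a hydrogen, C22 bears an aryl ring and C25 bears a hydrogen. Going through the plane brings C22 of molecule C past C24 and C25 past C21. C22-C26 of molecule C turns as well on the way. The twist about N19-C20 of molecule C goes from about 60° at the outset to 0° at the top and to about 60° at the finish. On the edge where C22 of molecule C faces C24, the closest contact at the top is C26···H24 at 2.23 Å. These molecules differ in more than the groups next to the axis.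

Note to self: keep the labels in view for the numbers. How do the barriers rank?

The scale is gas-phase electronic energy, from the starting minimum. The list opens with a climb of 1.1 kcal/mol to the saddle point for molecule A. Each barrier comes from one starting conformer only. The end of molecule A lies at 0.0 kcal/mol against the start, which counts as level. Next on the list is a barrier of 8.1 kcal/mol for molecule C. The end of molecule C lies at 0.0 kcal/mol against the start, which counts as level. The list ends with a 15.7 kcal/mol barrier for molecule B. One way over the top was found in each molecule, and more may exist. End minus start of molecule B is 0.0 kcal/mol, too little to call one the lower. From the lowest barrier to the highest the order is molecule A, molecule C, molecule B.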